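Phenyl member: `c1ccc([CH:7]=[N+:8]=[N-:6])cc1.FC(F)[C:5]#[CH:3]>>FC(F)[C:5]1=[CH:3][C@@H:7](c2ccccc2)[N:8]=[N:6]1`. Acetyl member: `CC(=O)[CH:7]=[N+:8]=[N-:6].FC(F)[C:5]#[CH:3]>>CC(=O)[C@H:7]1[N:8]=[N:6][C:5](C(F)F)=[CH:3]1`. One class holds both reactions shown: taken from left to right as drawn, either one is a 1,3-dipolar cycloaddition of a diazo compound to an alkyne.

Both reactions start from the same alkyne, which carries a difluoromethyl group on C5 and a hydrogen on its end carbon C3, and both use the same diazo chain of C7, N8 and N6. On the left-hand side of each stand two separate molecules: that alkyne and a diazo compound, with a formal plus charge on N8 and a formal minus charge on N6. On the right-hand side of each stands one molecule, built on a ring of five atoms: C7, N8, N6, C5 and C3. It has two bonds that the left-hand side lacks: C7-C3 forms, and N6-C5 forms. The triple bond C3-C5 is a double bond in the ring, and C7-N8 drops to a single bond. No link between two atoms is gone outright; the formal charges are gone. The one group that changes is the substituent on C7: a phenyl ring in the phenyl member, and in the acetyl member an acetyl group joined through its carbonyl carbon. On the left-hand side it sits directly on C7, the diazo carbon. On the right-hand side it sits on C7 again, now a ring carbon bonded to C3 and N8, so the group stands on an atom whose bonds change.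

The four numbers rest on the structures optimised at B3LYP-D3(BJ)/def2-SVP; lower means further towards the negative; at 1.0 kcal/mol or less apart, two reaction energies are too close to call; neither the kind of energy nor the medium changes: each number is an electronic reaction energy in the gas phase; a reaction energy is, for both members, the difference between the separate, relaxed molecules of the two sides, left-hand side subtracted from right-hand side. At B3LYP-D3(BJ)/def2-SVP, -52.5 kcal/mol is computed as the reaction energy of the phenyl member, -49.7 kcal/mol as that of the acetyl member, so that the phenyl member lies 2.8 kcal/mol lower. The reaction energies at ωB97M-V/def2-TZVP are -56.4 kcal/mol (the phenyl member) and -52.1 kcal/mol (the acetyl member), so that the phenyl member lies 4.3 kcal/mol lower. The acetyl member's reaction energy less the phenyl member's equals the energy of an exchange on paper, in which the acetyl member's reaction runs forwards and the phenyl member's backwards. Between B3LYP-D3(BJ)/def2-SVP and ωB97M-V/def2-TZVP the shifts in reaction energy are -3.9 kcal/mol for the phenyl member, -2.4 kcal/mol for the acetyl member; the difference between the two changes by 1.5 kcal/mol, from +2.8 kcal/mol to +4.3 kcal/mol. From 491 reactions of this class 566 pairs were formed and counted: the median shift of a reaction energy is 2.5 kcal/mol in size, the median change of a difference 0.5 kcal/mol; eight in ten differences change by 1.4 kcal/mol or less; a lower member can be named at B3LYP-D3(BJ)/def2-SVP in 448 pairs: at ωB97M-V/def2-TZVP the same member is lower in 405, the other in 11, and the call is too close in 32; the pairs counted for the class include this pair. If a pair is a new one of this class, take the difference as it stands at B3LYP-D3(BJ)/def2-SVP and use that value at ωB97M-V/def2-TZVP: eight pairs out of ten stay within 1.4 kcal/mol; in 405 of the 448 ranked pairs the lower member stays the same; one reaction energy alone shifts by 2.5 kcal/mol in the median, at least double the 0.5 kcal/mol of a difference; the accuracy of either level is not what these counts test. Held against that rule, this pair's difference changes by 1.5 kcal/mol, outside the rule's 1.4 kcal/mol; the phenyl member stays the lower member, at B3LYP-D3(BJ)/def2-SVP and at ωB97M-V/def2-TZVP.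

How often such an estimate holds was counted on some computed cases of the class; for further cases it may hold less often.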